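`c1cc([C@@H:1]2[N:2]=[CH:8][CH2:4]2)co1`

Note to self, on the azetine with the furan ring. C1 carries the furan ring, joined through one of that ring's carbons, and one hydrogen. Next to C1 stands N2, which has no hydrogen and is double-bonded to C8. C8 carries one hydrogen, and C4 is a methylene group that links C8 back to C1. The ring holding the nitrogen has four members and the furan ring has five. None of the changing bonds lies in the furan ring.

Written out with labels, the reaction is `c1cc([C@@H:1]2[N:2]=[CH:8][CH2:4]2)co1>>c1cc(/[CH:1]=[N:2]/[CH:8]=[CH2:4])co1`.

The step drawn here, read from left to right, is a four-electron ring opening of a 1-azetine.

Reading across the arrow: C4-C1 breaks, so the ring opens. C4-C8 rises to a double bond, N2-C1 rises to a double bond, and C8-N2 drops to a single bond. Only one pair of atoms comes apart; the other three pairs stay joined. On the right the four atoms form an open chain, C1, N2, C8, C4 in a row, with C4 as a methylene end. C1 keeps the furan ring and its hydrogen, C8 keeps its hydrogen, and C4 keeps both of its hydrogens, so no hydrogen moves.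

Conventions for these notes: the level is B3LYP-D3(BJ)/def2-SVP in the gas phase and the energies are given in electronic energy, unless something else is named; a barrier is counted from the minimum at the reactant end of the path. By bond order is meant the Wiberg bond order in the IAO basis, by charge the IAO charge.

Start with the ring bond C4-C1: at 4% of the stretch of the path in which the bonds change the electronic energy at B3LYP-D3(BJ)/def2-SVP in the gas phase is 10.9 kcal/mol above the minimum at the reactant end of the path, with C4-C1 at 1.76 Å (bond order 0.91).

Where does the transition state lie? The transition state lies at 40% of the stretch of the path in which the bonds change. How far have the bond changes come there? Judged by how far the bond changes have come, the transition state is central. And where on the stretch does C4-C1 reach the midpoint of its change? C4-C1 is half changed at 43% of the stretch of the path in which the bonds change.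

How high is the climb? The calculation gives a barrier of 26.1 kcal/mol in electronic energy above the minimum at the reactant end of the path at B3LYP-D3(BJ)/def2-SVP in the gas phase. Beside it stands a barrier of 30.1 kcal/mol in electronic energy above the minimum at the reactant end of the path at ωB97M-V/def2-TZVP//B3LYP-D3(BJ)/def2-SVP in the gas phase.

In how many stages do the bonds change? Along the path the bonds change in one stage.

Now the other side of the pass, with C4 and C1 as the atoms to watch: at 97% of the stretch of the path in which the bonds change the electronic energy at B3LYP-D3(BJ)/def2-SVP in the gas phase is 4.4 kcal/mol above the minimum at the reactant end of the path, with C4-C1 at 2.53 Å (bond order 0.12).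

At 97% of that stretch the path is not yet at its end: the energy there lies 17.1 kcal/mol above the minimum at the product end of the path. The step has a -12.7 kcal/mol reaction energy in electronic energy between the minima at the two ends of the path at B3LYP-D3(BJ)/def2-SVP in the gas phase.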